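`Fc1c(F)c(F)c([C+]([CH:8]=[CH2:1])[CH:6]=[CH2:3])c(F)c1F>>Fc1c(F)c(F)c(C2=[CH:6][CH2:3][CH2:1][CH+:8]2)c(F)c1F`

`Fc1ccc([C+]([CH:8]=[CH2:1])[CH:6]=[CH2:3])cc1>>Fc1ccc(C2=[CH:6][CH2:3][CH2:1][CH+:8]2)cc1`

As drawn, from left to right, either reaction is a 4 pi electrocyclic ring closure of a pentadienyl cation.

What stays the same in both reactions is the carbon skeleton that reacts. In the pentafluorophenyl member and the 4-fluorophenyl member alike, a central carbon carries the positive charge as drawn and holds three groups: two vinyl arms and an aryl ring. One arm runs from C8 to the methylene end C1, the other from C6 to the methylene end C3, and each arm is a double bond. The ring closes by joining those two methylene ends: C1-C3 forms, the one new bond as drawn. C1-C8 drops to a single bond, and C6-C3 drops to a single bond. In the drawing, no pair of bonded atoms comes apart. On the product side a double bond runs from C6 to the former central carbon, and the positive charge is drawn on C8. Each product is a five-membered carbon ring with the aryl ring as its substituent.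

The one thing changed from one member to the other is that aryl ring. The pentafluorophenyl member has fluorine on all five open ring positions; the 4-fluorophenyl member has one fluorine, opposite the point of attachment, and hydrogen on the other four. The aryl ring sits on the central carbon, which takes on no new neighbour in the reaction. C6 and C8 lie between that carbon and C1 and C3, the atoms of the new bond.

At 1.0 kcal/mol or less a gap counts as too close to call; the geometries come from the gas phase for both media; every barrier below is an electronic energy at B3LYP-D3(BJ)/def2-SVP; the two barriers have the same kind of zero: the reactant at its lowest located minimum. In the gas phase the calculation gives 9.4 kcal/mol for the pentafluorophenyl member and 14.9 kcal/mol for the 4-fluorophenyl member; the pentafluorophenyl member's is the lower by 5.5 kcal/mol. In a conductor-like polarizable continuum model of acetonitrile, the pentafluorophenyl member has a barrier of 5.6 kcal/mol and the 4-fluorophenyl member one of 10.3 kcal/mol; between the two lies a gap of 4.7 kcal/mol, the pentafluorophenyl member being the lower. The barriers move by -3.8 kcal/mol for the pentafluorophenyl member and by -4.6 kcal/mol for the 4-fluorophenyl member between the gas phase and the conductor-like model of acetonitrile; the gap between the two, counted as the 4-fluorophenyl member's barrier less the pentafluorophenyl member's, changes from +5.5 kcal/mol to +4.7 kcal/mol, by 0.8 kcal/mol. For the 72 pairs counted in this class, which 38 reactions make up, 3.6 kcal/mol is the median size of a barrier's move and 1.1 kcal/mol that of a gap's; eight of ten gaps move by 2.2 kcal/mol or less; 61 of the pairs have a gap that is called in the gas phase: in the conductor-like model of acetonitrile the order is kept in 56 of these, turned round in none and too close to call in 5; the class's count takes in this pair too. With a further pair of the class in view, the gap in the conductor-like model of acetonitrile is estimated as the gap in the gas phase, plus or minus 2.2 kcal/mol in eight cases of ten; a barrier by itself moves by 3.6 kcal/mol in the median, at least twice as far as a gap (1.1 kcal/mol); these numbers are on the change of medium alone, not on how true the continuum model is. This pair's own move of the gap, 0.8 kcal/mol, lies within the 2.2 kcal/mol that covers eight cases of ten; and the order stands: the lower barrier is the pentafluorophenyl member's in the gas phase and in the conductor-like model of acetonitrile.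

How often such an estimate holds was counted on some computed cases of the class; for further cases it may hold less often.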